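I begin with what the forecaster had in front of it. It saw the structures and the bonds that change. It saw no number from the calculation. So I write the reaction down: `[H]/N=[CH:7]\[CH:9]=O.C[CH2:4]C>>C[CH:4](C)[CH:9]=O.N=[CH2:7]`. I fix the names next: partner A is `C[CH2:4]C`, which bears C4 and H4, and partner B is `[H]/N=[CH:7]\[CH:9]=O`, which bears C7 and C9.

Now I read the drawing. In partner B, C7 and C9 are joined by a single bond. C7 is the imine carbon and C9 is the formyl carbon. In partner A, C4 is the middle carbon and it carries H4. C4-H4 breaks. C9-C7 breaks. C4-C9 forms. H4-C7 forms. That makes two bonds lost and two bonds made, with nothing else touched.

The forecaster pictured C4, H4, C7 and C9 in a four-center exchange of single bonds. It reasoned that such an exchange should be orbitally unfavorable because the bonding and antibonding combinations would not match. The forecaster judged that the substituents would do little to help. It expected the barrier to be the cost of stretching a strong carbon-carbon bond and a strong carbon-hydrogen bond at once. The forecaster reasoned that bonds of the same types on both sides would leave the step near thermoneutral. It concluded that the transition state would be central. H4 would sit roughly midway between C4 and C7. The carbon-carbon partners would be stretched and still connected. The forecaster also guessed a length for each forming bond.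

I leave the forecast there and turn to the calculation. I fix the terms before any energy. What follows is electronic energy at ωB97M-V/def2-TZVP on geometries from B3LYP-D3(BJ)/def2-SVP in the gas phase wherever nothing else is named, with each barrier counted from the complex of the two partners.

Height comes first. The barrier in electronic energy above the complex of the two partners in the gas phase, always with the saddle point and the minima on both sides as optimised at B3LYP-D3(BJ)/def2-SVP, comes to 77.8 kcal/mol at B3LYP-D3(BJ)/def2-SVP, 77.6 kcal/mol at M06-2X/def2-TZVP and 79.3 kcal/mol at ωB97M-V/def2-TZVP. The blind forecast of 95.0 kcal/mol for the barrier in electronic energy above the complex of the two partners at ωB97M-V/def2-TZVP//B3LYP-D3(BJ)/def2-SVP in the gas phase lies 15.7 kcal/mol over the calculated value.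

How is the cost shared between the two partners? The electronic distortion energy of partner A at B3LYP-D3(BJ)/def2-SVP in the gas phase, 42.6 kcal/mol, and that of partner B, 42.6 kcal/mol, are about the same. Against that stands an electronic interaction energy of -11.2 kcal/mol between the two distorted partners at the transition state at B3LYP-D3(BJ)/def2-SVP in the gas phase. I look at the frontier orbitals next, since they tell me which direction of electron flow to test. The gap from the HOMO of partner B to the LUMO of partner A at B3LYP-D3(BJ)/def2-SVP, 9.1 eV, is larger than the gap from the HOMO of partner A to the LUMO of partner B at B3LYP-D3(BJ)/def2-SVP, 6.2 eV.

Now I go to the geometry of the saddle point, one bond at a time. I start with the new bond to hydrogen. The optimised structure has an H4-C7 distance of 1.51 Å at the transition state. The forecast of 1.45 Å for H4-C7 is 0.06 Å shorter than the calculated value and counts as a hit.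

The new carbon-carbon bond is next. The calculation places a C4-C9 distance of 1.92 Å. The forecast of 2.15 Å for C4-C9 is 0.23 Å longer than the calculated value.

Now the two bonds that break. I set a C4-H4 distance of 1.11 Å at the reactant end of the path beside a C4-H4 distance of 1.49 Å at the transition state. Likewise I set a C9-C7 distance of 1.51 Å at the reactant end of the path beside a C9-C7 distance of 1.89 Å at the transition state.

Distances alone will not do, so I want a measure of the bonding itself. Bond orders are Wiberg bond orders in the IAO basis and charges are IAO charges, at B3LYP-D3(BJ)/def2-SVP. I take the carbon-carbon pair now. C4-C9 has covered 49% of the way to its product bond order at the transition state, and C9-C7 has covered 54% of the way to its product bond order. Then I take the pair that shares H4. H4-C7 has covered 22% of the way to its product bond order, and C4-H4 has covered 78% of the way to its product bond order.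

I check the electrons as well. Partner A has given up 0.30 e of charge at the transition state, and partner B has taken up 0.30 e of charge at the transition state.

One more step gives me the whole. On average the four forming and breaking bonds stand at 51% of their change in bond order at the transition state. Beside that I note a synchronicity of 0.80 at the transition state. As to the overall look, the blind forecast that the transition state would be central holds: this is a central transition state.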